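Which groups sit at the reacting atoms of `CC(N)([CH:5]=[O:7])[CH3:9]>>CC1(N)[CH:5]([OH:7])[CH2:9]1`? The reactant is an amino aldehyde. Its aldehyde carbon, C5, carries O7 by a double bond, a hydrogen of its own, and a bond to an unlabelled quaternary carbon. That quaternary carbon bears an amino group, an unlabelled methyl group and a second methyl group, whose carbon is C9. H9 is one of the three hydrogens on C9. C5 and C9 are therefore both attached to the quaternary carbon, and the amino group stands next to both of them.

By its class are meant the steps of two public data sets, computed anew, that share its pattern of bonds formed, broken and changed in order between the same elements.

Which bonds change in this step? Two bonds form and one breaks. C9-H9 breaks, O7-H9 forms, and C9-C5 forms. C5-O7 drops to a single bond. H9 thus passes from carbon to oxygen, from C9 to O7, in the same step that joins C9 to C5. At the saddle point the reacting atoms C9, H9, O7 and C5 form a ring of four atoms.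

Which atoms and groups take no part? The amino group and the unlabelled methyl group have no bond that changes. The hydrogen on C5 and the two remaining hydrogens on C9 also stay in place.

What is new in the product? It is the cyclopropanol `CC1(N)[CH2:9][CH:5]1[OH:7]`. Its three-membered ring consists of C5, C9 and the former quaternary carbon, which keeps its amino and methyl groups. C5 now bears a hydroxyl group made of O7 and the former H9, and C9 is a ring methylene.

On geometries from B3LYP-D3(BJ)/def2-SVP throughout: electronic energies in the gas phase, with barriers from the minimum at the reactant end of the path.

This step's barrier reads 85.7 kcal/mol at M06-2X/def2-TZVP and 87.6 kcal/mol at ωB97M-V/def2-TZVP, a move by +1.9 kcal/mol. Among the 95 steps of its class computed alike the median move is -0.4 kcal/mol; between -1.8 kcal/mol and +0.6 kcal/mol lie eight of ten: this step lies over the upper end of that span. Between M06-2X/def2-TZVP and ωB97M-V/def2-TZVP the class's median move is small, -0.4 kcal/mol: on a next step of this class computed alike it is the allowance that counts: 1.4 kcal/mol around the barrier at M06-2X/def2-TZVP with the median added, as in eight of ten or more of these steps. On this step itself 85.7 kcal/mol with the median added gives 85.3 kcal/mol, 2.3 kcal/mol from the 87.6 kcal/mol at ωB97M-V/def2-TZVP: outside that allowance; without the median added the miss is 1.9 kcal/mol; this step is one of the 95 steps counted.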